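Notes to self on the ring expansion of `O/[C:8](=[CH:5]/[C-:3]=[NH2+:7])[CH:2]1O[CH2:4]1` to `O[C:8]1=[CH:2]O[CH2:4][C:3]([NH2:7])=[CH:5]1`. The forecaster's first thought on seeing the structures: it reasoned that the three-membered ring would open at its carbon-carbon bond and that the carbanion C3 would act as the nucleophile. The forecaster pictured C3 attacking the methylene carbon C4 in a displacement-like way. It reasoned that C4 would swing about the ring oxygen from one carbon partner to the other.

What the drawing itself shows. C3 carries the formal negative charge and N7 the formal positive one. C4 and C2 are the two carbons of the three-membered ring, with the oxygen between them. C2 hangs on C8, C8 is double-bonded to C5, and C5 is joined to C3. In the product C4-C3 is a new bond, and C4-C2 breaks. The oxygen stays attached to both C4 and C2, so the product ring has six members. Both formal charges are gone in the product, and N7 is drawn as a plain amino group.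

Now the forecaster's route to its guesses. It reasoned that opening the small ring, cancelling the formal charges and gaining a conjugated ring should supply a large driving force. On the position of the saddle point, the forecaster concluded that it should therefore come early. It expected the ring carbon-carbon bond to be only moderately stretched there, and it expected the new bond to be still long. Against the driving force, the forecaster argued that a carbon-carbon bond should be a poorer thing to displace than a carbon-oxygen bond. It also thought that the methylene would have to twist to offer its back side to C3, and that this would cost something. The forecaster concluded that the barrier should be moderate and that the collapse would not be near-barrierless.

On to the calculation, geometry before energy. As for the course of the reaction, the path has a single stage. The reacting atoms C4, C3, C5, C8 and C2 form a ring of five atoms at the saddle point. I start with the bond being made: the optimised structure has a C4-C3 distance of 2.27 Å at the transition state, against a C4-C3 distance of 1.51 Å at the product end of the path. The blind forecast of 2.35 Å for C4-C3 at the transition state is 0.08 Å longer than the calculated value and counts as a hit.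

Next the bond being given up. It starts from a C4-C2 distance of 1.47 Å at the reactant end of the path, and the saddle point shows a C4-C2 distance of 1.76 Å at the transition state. For this length, the forecast of 2.00 Å for C4-C2 is 0.24 Å longer than the calculated value.

How far have the bonds come in terms of bond order? A convention to note for later: the bond orders are of Wiberg's kind, in the IAO basis and the charges are IAO charges, at B3LYP-D3(BJ)/def2-SVP. By that count C4-C3 has made 31% of its change in bond order at the transition state, and C4-C2 has made 39% of its change in bond order. Pooling the two, on average the two forming and breaking bonds stand at 35% of their change in bond order. The computed structure also comes with a synchronicity of 0.89 at the transition state. The chain between C2 and C3 is worth writing down too: it carries a bond order of 1.24 for C8-C2 at the transition state and a bond order of 1.42 for C8-C5. At the nitrogen end I find a bond order of 1.38 for C3-C5 and a bond order of 1.44 for C3-N7. Charge on the attacking carbon goes from -0.21 e on C3 at the reactant end of the path to -0.08 e on C3 at the transition state. Where the saddle point lies on the path: the blind forecast that the transition state would be early holds: this is an early transition state.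

Finally the energies. The convention, once: energies are given in electronic energy at ωB97M-V/def2-TZVP//B3LYP-D3(BJ)/def2-SVP in the gas phase, unless something else is named, and a barrier is counted from the minimum at the reactant end of the path. For the whole step the calculation gives a -42.9 kcal/mol reaction energy in electronic energy between the minima at the two ends of the path at ωB97M-V/def2-TZVP//B3LYP-D3(BJ)/def2-SVP in the gas phase. The climb to the saddle point is a barrier in electronic energy above the minimum at the reactant end of the path at ωB97M-V/def2-TZVP//B3LYP-D3(BJ)/def2-SVP in the gas phase that comes to 47.9 kcal/mol. Set beside that number, the blind forecast of 24.0 kcal/mol for the barrier in electronic energy above the minimum at the reactant end of the path at ωB97M-V/def2-TZVP//B3LYP-D3(BJ)/def2-SVP in the gas phase lies 23.9 kcal/mol under the calculated value.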